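`[Pd:5]([C@@H:3]([CH2:1]c1c(ccc(c1)N/C(=N/O)c1ccc2c(cco2)c1)F)C(OC)=O)([Br:6])<-[P:2](C1CCCCC1)(C1CCCCC1)c1ccccc1-c1c(cccc1OC)OC`

Our organic partner is a methyl ester whose carbon C3 is bound to Pd5, and the neighbouring carbon C1 bears a fluorophenyl group that carries a benzofuranyl amidoxime at its other end. We write the step on the board: `[Pd:5]([C@@H:3]([CH2:1]c1c(ccc(c1)N/C(=N/O)c1ccc2c(cco2)c1)F)C(OC)=O)([Br:6])<-[P:2](C1CCCCC1)(C1CCCCC1)c1ccccc1-c1c(cccc1OC)OC>>[PdH:5]<-1(<-[CH:3](=[CH:1]1c1c(ccc(c1)N/C(c1cc2ccoc2cc1)=N/O)F)C(OC)=O)(<-[P:2](c1ccccc1-c1c(cccc1OC)OC)(C1CCCCC1)C1CCCCC1)[Br:6]`. What happens here is the loss of a beta hydrogen from a palladium alkyl to the metal. Let us read the metal first. At the start Pd5 bears a dimethoxybiphenylyl dicyclohexylphosphine and bromide. A neural network potential named OrbMol v2 provided both energies and geometries. Now we look at the moving atoms: C1 holds H1 and one further hydrogen, and C3 keeps its ester and its own hydrogen. As drawn, Pd5-H1 forms while C1-H1 breaks; C1 joins Pd5 as part of the bound alkene.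

The drawing leaves us some questions. What does the metal already hold of H1 before the step begins? At the start H1 and C1 are held by Pd5 in an agostic contact that is not drawn. How do the ligands sit around Pd5 along the way? At the start C3 stands across Pd5 from P2, at the end the former H1 from Br6; rearranged forms were not computed. Where do the ester and the aryl group land on the alkene? The bound alkene ends with its two groups on one side of the double bond.

Now we walk the three points, and we follow H1 first. In the starting form C1-H1 is 1.23 Å, at the top of the barrier 1.64 Å. Pd5-H1 moves from 1.54 Å at the top of the barrier to 1.51 Å in the final form. Next we take the carbons on the metal. Pd5-C1 is 2.27 Å in the starting form and 2.26 Å at the top of the barrier. At the top of the barrier Pd5-C3 reads 2.16 Å; it is 2.05 Å in the starting form and 2.31 Å in the final form. C3-C1 is 1.41 Å at the top of the barrier, against 1.48 Å in the starting form and 1.37 Å in the final form. Then we turn to the ligands. At the top of the barrier Pd5-P2 stands at 2.32 Å; it is 2.37 Å in the starting form and 2.27 Å in the final form. At the top of the barrier Pd5-Br6 reads 2.52 Å; it is 2.46 Å in the starting form and 2.56 Å in the final form. The angle P2-Pd5-H1 runs from 83° at the top of the barrier to 71° in the final form.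

With the shapes on the board, we move to the energies. OrbMol v2 imitates ωB97M-V/def2-TZVPD, and a small network trained at this level on like steps corrected the electronic energies. How tall is this step? The measure is gas-phase electronic energy, from the starting minimum. The path passes through a saddle point 1.8 kcal/mol above the start. A single initial conformer lies behind the barrier. And where does the step end up? End minus start comes to -0.8 kcal/mol, and the two count as level. In one direction, forward or back, the barrier is near the method's error. Zero-point energy is not part of the electronic energies, while a hydrogen moves in this step. Counting zero-point energy, less than one kcal/mol is left of the forward barrier.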